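I start with what is drawn. One partner is `[CH:3]#[CH:8]`, two carbons with a triple bond and a hydrogen on each. I call them C3 and C8. The other partner is `[H]/N=[CH:5]\[NH:2]C(=O)O`. Here N2 carries a hydrogen and a carboxyl group, and it is joined to C5. C5 carries a hydrogen and is doubly bonded to an imine nitrogen. The product is `[H]/N=C\C=C/NC(=O)O`.

I compare the two sides. C5-C3 forms. N2-C8 forms. N2-C5 breaks. C8-C3 is drawn triple in the reactant and double in the product. The two alkyne carbons end up between N2 and C5, so this is an insertion into a single bond. The reacting atoms N2, C5, C3 and C8 make a ring of four atoms at the transition state.

What would one expect from the structures alone? The forecaster reasoned that N2 has a lone pair and should be the nucleophilic site. It reasoned that C5 should be the electrophilic site. The forecaster thought that acetylene would lean neither way. The lone pair should therefore reach for C8 at the outset, and C3 was expected to take on carbanion character. C3 would then collapse onto C5 as the old link from N2 to C5 gives way. The forecaster pictured a path in two stages within one saddle point, an attack stage that would be succeeded by a bond switch. The forecaster argued that the alkyne carbons would have to rehybridise and that N2 would have to give up part of its conjugation with the carboxyl group. It concluded that the saddle point should lie midway. The forecaster judged that a four-centre exchange would be electronically disfavoured, and it committed to a definite value for the barrier.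

Now I walk the path. Two conventions come in here. For the energies, the level is B3LYP-D3(BJ)/def2-SVP in the gas phase and the energies are given in electronic energy, unless something else is named; a barrier is counted from the complex of the two partners. For the bonds, bond orders are Wiberg bond orders in the IAO basis.

I go to the top of the path and look at all three bonds of the ring that form or break. In the calculation, at 37% of the stretch of the path in which the bonds change the electronic energy at B3LYP-D3(BJ)/def2-SVP in the gas phase is 63.0 kcal/mol above the complex of the two partners, with C5-C3 at 2.33 Å (bond order 0.24), N2-C8 at 1.55 Å (0.78), N2-C5 at 1.59 Å (0.75). The climb comes out as a 63.0 kcal/mol barrier in electronic energy above the complex of the two partners at B3LYP-D3(BJ)/def2-SVP in the gas phase. A second level, on the same geometry, yields a 65.3 kcal/mol barrier in electronic energy above the complex of the two partners at ωB97M-V/def2-TZVP//B3LYP-D3(BJ)/def2-SVP in the gas phase. On the height: the blind forecast of 42.0 kcal/mol for the barrier in electronic energy above the complex of the two partners at B3LYP-D3(BJ)/def2-SVP in the gas phase was 21.0 kcal/mol too low.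

Where does this top lie among the bond changes? The blind forecast that the transition state would be central holds: judged by how far the bond changes have come, the transition state is central.

Which of the new bonds moves at the outset? Turning to the sequence, the forecast that N2-C8 would change before C5-C3 along the path holds: along the path N2-C8 changes before C5-C3. For the old bond at nitrogen, along the path N2-C8 changes before N2-C5.

How many stages does the path have? The blind forecast that the path would run in two stages does not hold: the path has a single stage.

I finish at the product end and check the same three distances there. The computed path shows that at 100% of the stretch of the path in which the bonds change the electronic energy at B3LYP-D3(BJ)/def2-SVP in the gas phase is 11.7 kcal/mol below the complex of the two partners, with C5-C3 at 1.53 Å (bond order 0.98), N2-C8 at 1.42 Å (1.01), N2-C5 at 2.38 Å (0.03).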